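Groups on the atoms that react, as drawn in `FC(F)(F)[C:9]#[N+:3][O-:6].C[C:5](C)=[CH:4]c1ncco1>>C[C:5]1(C)[C:9](C(F)(F)F)=[N:3][O:6][C@@H:4]1c1ncco1`. C9 carries the trifluoromethyl group and is triple-bonded to N3, which holds O6. C5 carries two methyl groups, and C4 carries one hydrogen and the oxazole ring. The new bonds C9-C5 and O6-C4 close a five-membered ring of C5, C9, N3, O6 and C4, C9-N3 drops to a double bond, and C5-C4 drops to a single bond.

As drawn, from left to right, this step is a 1,3-dipolar cycloaddition of a nitrile oxide to an alkene.

From the structures alone, the forecaster reasoned that the trifluoromethyl group would lower the empty orbital of the nitrile oxide. It reasoned that the filled alkene orbital would pair with that empty orbital. The forecaster thought that building a quaternary carbon at C5 should add to the barrier. It argued that C5 must pyramidalise against its two methyl groups, and that this should slow the addition. The barrier was expected to sit somewhat above that of an activated dipole with a simple alkene.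

Now the numbers: what follows is electronic energy at ωB97M-V/def2-TZVP on geometries from B3LYP-D3(BJ)/def2-SVP in the gas phase, with each barrier counted from the separated molecules, wherever nothing else is named. The climb comes out as a 14.2 kcal/mol barrier in electronic energy above the separated molecules at ωB97M-V/def2-TZVP//B3LYP-D3(BJ)/def2-SVP in the gas phase. On that height, the blind forecast of 16.0 kcal/mol for the barrier in electronic energy above the separated molecules at ωB97M-V/def2-TZVP//B3LYP-D3(BJ)/def2-SVP in the gas phase came out 1.8 kcal/mol too high, which counts as a hit.

Next comes a 15.0 kcal/mol barrier in electronic energy with zero-point energy above the separated molecules at ωB97M-V/def2-TZVP//B3LYP-D3(BJ)/def2-SVP in the gas phase. At B3LYP-D3(BJ)/def2-SVP in the gas phase, electronic energy with zero-point energy in place of electronic energy moves the barrier, counted from the separated molecules, by 0.8 kcal/mol: the two values count as about the same.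

The enthalpy of activation is the enthalpy of the saddle point minus that of the separated molecules, so it holds the zero-point energy, the thermal energy and the pressure-volume term on top of the electronic energy.

The calculation has a 14.4 kcal/mol barrier in enthalpy above the separated molecules at ωB97M-V/def2-TZVP//B3LYP-D3(BJ)/def2-SVP in the gas phase. At B3LYP-D3(BJ)/def2-SVP in the gas phase, enthalpy in place of electronic energy moves the barrier, counted from the separated molecules, by 0.2 kcal/mol: the two values count as about the same.

Free energy is the next kind, with a 29.7 kcal/mol barrier in free energy (harmonic, 1 atm) above the separated molecules at ωB97M-V/def2-TZVP//B3LYP-D3(BJ)/def2-SVP in the gas phase. At B3LYP-D3(BJ)/def2-SVP in the gas phase, free energy (harmonic, 1 atm) in place of electronic energy raises the barrier, counted from the separated molecules, by 15.5 kcal/mol.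

Treating the low modes gives a 29.7 kcal/mol barrier in free energy (low modes after Grimme, 1 atm) above the separated molecules at ωB97M-V/def2-TZVP//B3LYP-D3(BJ)/def2-SVP in the gas phase. At B3LYP-D3(BJ)/def2-SVP in the gas phase, free energy (low modes after Grimme, 1 atm) in place of electronic energy raises the barrier, counted from the separated molecules, by 15.5 kcal/mol.

Then the standard state, with a 27.8 kcal/mol barrier in free energy (harmonic, 1 M) above the separated molecules at ωB97M-V/def2-TZVP//B3LYP-D3(BJ)/def2-SVP in the gas phase. At B3LYP-D3(BJ)/def2-SVP in the gas phase, free energy (harmonic, 1 M) in place of electronic energy raises the barrier, counted from the separated molecules, by 13.6 kcal/mol.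

Both changes in one number make a 27.8 kcal/mol barrier in free energy (low modes after Grimme, 1 M) above the separated molecules at ωB97M-V/def2-TZVP//B3LYP-D3(BJ)/def2-SVP in the gas phase. At B3LYP-D3(BJ)/def2-SVP in the gas phase, free energy (low modes after Grimme, 1 M) in place of electronic energy raises the barrier, counted from the separated molecules, by 13.6 kcal/mol.

Now where the step leads. The forecaster reasoned that two strong single bonds would replace two pi bonds. It expected the lost conjugation between alkene and oxazole to temper the release of energy, and it expected the quaternary centre to temper it too.

The path ends on a reaction energy that comes to -32.7 kcal/mol in electronic energy between the minima at the two ends of the path at B3LYP-D3(BJ)/def2-SVP in the gas phase. The step delivers a reaction energy that comes to -43.7 kcal/mol in electronic energy between the minima at the two ends of the path at ωB97M-V/def2-TZVP//B3LYP-D3(BJ)/def2-SVP in the gas phase. The two sides give a reaction energy that comes to -50.8 kcal/mol in electronic energy between the separate, relaxed molecules of the two sides at ωB97M-V/def2-TZVP//B3LYP-D3(BJ)/def2-SVP in the gas phase. The blind forecast of -46.0 kcal/mol for the reaction energy in electronic energy between the separate, relaxed molecules of the two sides at ωB97M-V/def2-TZVP//B3LYP-D3(BJ)/def2-SVP in the gas phase came out 4.8 kcal/mol too high.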